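On seeing the two structures, the forecaster thought of a ring closure in which both new bonds would be made in a single pass. Partner A is `[CH2:1]=[N+:6](C)[N-:2]C(C)=O`, which bears C1, N2 and N6, and partner B is `[CH:7]#[C:9]CO`, which bears C7 and C9. In partner A the methylene carbon C1 is joined to the methylated, positively charged N6, and N6 is joined to N2, which carries the negative formal charge and the acetyl group. In partner B the alkyne carbon C7 bears a hydrogen atom, and C9 bears the hydroxymethyl group. As drawn, C1-C7 forms and N2-C9 forms, so a five-membered ring closes. The whole change reads `CC(=O)[N-:2][N+:6](C)=[CH2:1].OC[C:9]#[CH:7]>>CC(=O)[N:2]1[N:6](C)[CH2:1][CH:7]=[C:9]1CO`.

Which of the two contacts would be the closer one at the saddle point? The forecaster reasoned that C1 should be the electrophilic end of partner A and that C7 should be the more nucleophilic and more open end of the alkyne. It reasoned that the acetyl group would spread out the negative charge on N2 and so weaken that atom as a nucleophile. The forecaster thought that the hydroxymethyl group on C9 would hold back the approach at that end as well. From this it expected the carbon-carbon contact to be the shorter of the two at the transition state.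

How high would the climb be? The forecaster judged partner A to be a reagent of middling reactivity. It thought that an alkyne with only a hydroxymethyl group should be an ordinary counterpart. The barrier was therefore expected to lie between the extremes that the forecaster pictured for reactions of this type.

Where on the path would the saddle point lie? The forecaster argued that two strong single bonds would replace one of the alkyne's pi bonds, so that the closure should release much energy. It concluded that the transition state should come early, with both new bonds expected to be still long.

Now to the geometry of the optimised saddle point, beginning at the carbon end. There the structure has C1-C7 at 2.31 Å at the transition state, against C1-C7 at 1.51 Å at the product end of the path. The blind forecast of 2.18 Å for C1-C7 at the transition state came out 0.13 Å too short, which counts as a hit.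

The nitrogen end is the next to ask about. The same structure shows N2-C9 at 2.43 Å, and the finished ring has N2-C9 at 1.42 Å at the product end of the path. For this second distance, the blind forecast of 2.40 Å for N2-C9 at the transition state came out 0.03 Å too short, which counts as a hit.

How much bonding do these distances carry? A word on terms is needed here: by bond order is meant the Wiberg bond order in the IAO basis, by charge the IAO charge, at B3LYP-D3(BJ)/def2-SVP. The two contacts show a bond order of 0.26 for C1-C7 at the transition state and a bond order of 0.17 for N2-C9. The bonds that are already there have answered too, with a bond order of 1.46 for C1-N6 and a bond order of 2.60 for C7-C9. Set against the whole change that these bonds undergo, the two forming bonds have made 21% of their change in bond order on average. On the place of the saddle point along the path, the blind forecast that the transition state would be early holds: the saddle point is early.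

What does it cost to get there? Before any energy is named, the convention: energies are given in electronic energy at ωB97X-D/def2-TZVP//B3LYP-D3(BJ)/def2-SVP in the gas phase, unless something else is named, and a barrier is counted from the complex of the two partners. One way to look at the climb is to split it between the two molecules and their mutual attraction, and in that split the 22.9 kcal/mol of electronic energy to distort partner A, the 7.6 kcal/mol of electronic energy to distort partner B and the electronic interaction energy of -27.5 kcal/mol between them add up to the barrier of 3.0 kcal/mol in electronic energy above the separated molecules at B3LYP-D3(BJ)/def2-SVP in the gas phase. The far end of the path is reached with a reaction energy in electronic energy between the minima at the two ends of the path at ωB97X-D/def2-TZVP//B3LYP-D3(BJ)/def2-SVP in the gas phase that comes to -70.9 kcal/mol.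

That leaves the height of the climb itself, taken from the point where the two molecules already lie side by side. The calculation finds a 7.9 kcal/mol barrier in electronic energy above the complex of the two partners at ωB97X-D/def2-TZVP//B3LYP-D3(BJ)/def2-SVP in the gas phase. Here the blind forecast of 15.5 kcal/mol for the barrier in electronic energy above the complex of the two partners at ωB97X-D/def2-TZVP//B3LYP-D3(BJ)/def2-SVP in the gas phase came out 7.6 kcal/mol too high.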